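`O=[S@:3](c1ccoc1)[O:9][CH2:1][CH:2]=[CH2:6]`

Two bonds are at stake in this step, C6-S3 to be made and C1-O9 to be broken: `O=[S@:3](c1ccoc1)[O:9][CH2:1][CH:2]=[CH2:6]>>O=[S@@:3](c1ccoc1)([CH2:6][CH:2]=[CH2:1])=[O:9]`. The step drawn here, read from left to right, is a [2,3] rearrangement of an allyl sulfinate to an allyl sulfone. What is the molecule on the left? It is `[CH2:6]=[CH:2][CH2:1][O:9][S@:3](=O)c1ccoc1`, a sulfinate ester. S3 carries a furan ring through a ring carbon, one oxygen drawn double and O9 drawn single, and O9 carries the allyl group. In that group C1 is the methylene carbon on oxygen, C2 is the middle carbon with one hydrogen, and C6 is the terminal alkene carbon with two hydrogens. And on the right? It is `[CH2:1]=[CH:2][CH2:6][S:3](=O)(=[O:9])c1ccoc1`, a sulfone. Here S3 carries the furan ring, two doubly bonded oxygens, one of them O9, and the allyl group, now through C6. What happens to the bonds between those atoms? C6-C2 drops to a single bond, and C2-C1 rises to a double bond, with C1 as the terminal methylene of the new alkene. O9-S3 rises to a double bond. And the transition state? S3, O9, C1, C2 and C6 form a ring of five atoms. The two levels differ in how the energy is computed, not in the structures: the geometries are those of B3LYP-D3(BJ)/def2-SVP; reaction energies are differences between the reactant and the product, each at its lowest located minimum; the comparison is of electronic energies in the gas phase. The reaction energy of this step is 2.2 kcal/mol at B3LYP-D3(BJ)/def2-SVP, -12.0 kcal/mol at ωB97M-V/def2-TZVP, a shift of -14.2 kcal/mol; the reaction energy's sign turns between the two levels. Within the class, over 97 counted steps, the shift has its median at -14.6 kcal/mol; -15.5 kcal/mol to -13.5 kcal/mol holds eight of ten; this step, one of those counted, lies inside that span. On a further step of the class, take 14.6 kcal/mol off its reaction energy at B3LYP-D3(BJ)/def2-SVP to estimate the one at ωB97M-V/def2-TZVP, allowing 1.1 kcal/mol, that span's farthest reach from its median; the margin tells how well the one level can stand in for the other in this class, not how accurate either is. Worked on this step, 2.2 kcal/mol less 14.6 kcal/mol makes -12.4 kcal/mol; the value computed at ωB97M-V/def2-TZVP is -12.0 kcal/mol, a gap of 0.4 kcal/mol, inside the margin.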